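`c1cc([C@@H:8]2[CH:6]=[CH:1][CH2:3][N:9]=[N:2]2)co1>>c1cc(/[CH:8]=[CH:6]\[CH:1]=[CH2:3])co1.[N:2]#[N:9]`

`c1cc([C@@H:8]2[CH:6]=[CH:1][CH2:3][N:9]=[N:2]2)ccn1>>c1cc(/[CH:8]=[CH:6]\[CH:1]=[CH2:3])ccn1.[N:2]#[N:9]`

One class holds both reactions shown: taken from left to right as drawn, either one is a retro-Diels-Alder loss of dinitrogen from a 3,6-dihydropyridazine to a diene.

Both the 3-furyl member and the 4-pyridyl member have the same reacting core: one six-membered ring of four carbons and two nitrogens, joined in the order C8, C6, C1, C3, N9, N2. On the left-hand side of each reaction this ring stands as one molecule, with a double bond at C6-C1, a double bond at N9-N2 and a group on C8. On the right-hand side stand two molecules: an open chain of four carbons, running from C8 to C3 with the group on its C8 end, and dinitrogen, made of N2 and N9. Two bonds break: C8-N2 and C3-N9. C8-C6 rises to a double bond, and so does C1-C3. C6-C1 drops to a single bond. N9-N2 is a triple bond on the right-hand side. The one group changed is the ring on C8. In the 3-furyl member it is a five-membered ring with one oxygen, joined through a carbon that has one ring carbon between it and that oxygen. In the 4-pyridyl member it is a six-membered ring with one nitrogen, joined through the carbon opposite that nitrogen. On both sides of each reaction the group sits directly on C8, an atom whose bonds change.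

Reactants and products keep their gas-phase structures, and the solvent model is applied to these in a single-point calculation; the four reaction energies are electronic energies, computed at B3LYP-D3(BJ)/def2-SVP; two reaction energies within 1.0 kcal/mol of each other are too close to call; otherwise the more negative one is named as the lower; right-hand side less left-hand side, taken between the separate, relaxed molecules of the two sides: that is either member's reaction energy.

In the gas phase the reaction energy of the 3-furyl member is -36.5 kcal/mol and that of the 4-pyridyl member -35.1 kcal/mol: a difference of 1.4 kcal/mol, and the 3-furyl member lies lower.

The reaction energies in a conductor-like polarizable continuum model of acetonitrile are -33.8 kcal/mol (the 3-furyl member) and -32.3 kcal/mol (the 4-pyridyl member): a difference of 1.5 kcal/mol, and the 3-furyl member lies lower.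

Subtracting the 3-furyl member's reaction energy from the 4-pyridyl member's gives the energy of a formal exchange: the 4-pyridyl member's reaction forwards, the 3-furyl member's backwards.

As the medium changes, the 3-furyl member's reaction energy shifts by +2.7 kcal/mol, the 4-pyridyl member's by +2.8 kcal/mol; the difference reads +1.4 kcal/mol in the gas phase and +1.5 kcal/mol in the conductor-like model of acetonitrile and so changes by 0.1 kcal/mol.

The count for this class covers 315 pairs built from 253 reactions: one reaction energy shifts by 3.2 kcal/mol and a pair's difference by 0.4 kcal/mol (median sizes); in eight pairs out of ten the difference changes by 0.8 kcal/mol at most; of 240 pairs with a lower member in the gas phase, that member is still the lower in the conductor-like model of acetonitrile in 221, the other one in 1, and the call is too close in 18; that count includes this pair.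

Given a further pair from this class, the difference in the gas phase is kept as the estimate in the conductor-like model of acetonitrile, with 0.8 kcal/mol either way covering eight cases out of ten; of the 240 ranked pairs the ranking survives in 221; one reaction energy alone shifts by 3.2 kcal/mol in the median, at least double the 0.4 kcal/mol of a difference; the counts compare one setting with the other and give no verdict on the continuum model.

Held against that rule, this pair's difference changes by 0.1 kcal/mol, within the rule's 0.8 kcal/mol; the ranking is the same both times: the 3-furyl member lies lower in the gas phase and in the conductor-like model of acetonitrile.

How often such an estimate holds was counted on some computed cases of the class; for further cases it may hold less often.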